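On both sides of this step the same atoms stay bonded to the same neighbours, and one drawing serves for start and end: `O(c1ccc(O[C:3](=[O:6])[N:1]2[CH2:7][C@@H:5]([CH3:10])[O:9][C@H:8]([CH2:2]2)[CH3:4])cc1)c1ncc(C(F)(F)F)cc1`. The ring runs N1, C2, C8, O9, C5, C7; N1 carries the carbamate carbon C3 with its carbonyl oxygen O6, while C8 bears the methyl C4 and C5 bears the methyl C10.

The motion is a morpholine ring passing out of its chair.

The chair is the one in which C10 on C5 is equatorial and C4 on C8 is equatorial. The moving atoms are C5, C7, N1, C2, C8 and O9, and the aryl ether, the pyridine ring and its trifluoromethyl group lie outside them.

The source of the structures and energies is OrbMol v2, a neural network potential.

The forecaster began from the chair as the comfortable form and judged that leaving it forced the torsions about C5-C7, C2-C8 and the bonds to O9 through near-eclipsing, making the barrier mainly torsional strain. The ring looked softer than cyclohexane to the forecaster, for O9 carries no hydrogens and its short bonds were mistakenly thought to ease the eclipsing around it, when short bonds in fact bring eclipsing groups closer. N1 also seemed flattened by conjugation with the carbonyl at C3, leaving a partly opened torsion at nitrogen and cheapening the twist form. The methyls were taken to add a mild penalty, for being cis they could not both stay pseudo-equatorial in the twist form, and a little more at the transition region, where C5 or C8 passes through eclipsing with its methyl. The carbamate was expected to stay nearly planar, and the aryl ether and the distant pyridine were treated as spectators. The forecaster ended with a moderate barrier and a shallow twist-boat minimum.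

The calculation followed this ring from start to end. From the chair the ring passes to a twist-boat. The total pucker of the ring goes from 0.55 Å in the chair to 0.56 Å at the transition state and to 0.68 Å in the twist-boat.

Barriers start from the starting minimum, as gas-phase electronic energy, where nothing else is named.

The ring pays a climb of 11.2 kcal/mol in electronic energy to the saddle point and meets a barrier of 11.4 kcal/mol in free energy at 298 K, Grimme's treatment of low modes.

The path was followed from a single starting conformer.

The forecast of 10.5 kcal/mol for the barrier in electronic energy came out 0.7 kcal/mol too low. The end lies 9.6 kcal/mol above the start in electronic energy, and the free energy of the step at 298 K comes to 9.7 kcal/mol. The forecast of 6.5 kcal/mol for the end minus the start in electronic energy ended up 3.1 kcal/mol too low. The twist-boat then faces a barrier of 1.6 kcal/mol in electronic energy for the way back.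

The potential mimics ωB97M-V/def2-TZVPD.

At the saddle point the tilt about N1-C3, counted from flat, comes to about 15°.

Other ways out of this chair, and the other chair, were not computed.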